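Trust nothing but the drawing to begin with: `[CH3:8][OH:6].N#CC/[N:3]=[CH:9]/c1ccccc1>>[CH2:8]=[O:6].N#CC[NH:3][CH2:9]c1ccccc1`. In the alcohol `[CH3:8][OH:6]`, C8 carries O6 and H8, and O6 carries H6. In the imine `N#CC/[N:3]=[CH:9]/c1ccccc1`, C9 bears a phenyl ring and is double-bonded to N3, and N3 bears a cyanomethyl group, whose far end is a cyano group. As drawn, from left to right, this step is an uncatalysed transfer of two hydrogens from an alcohol to an imine. A yardstick for what comes: by bond order is meant the Wiberg bond order in the IAO basis. The drawing demands four changes at the hydrogens: H8-C9 and H6-N3 form, while H8-C8 and O6-H6 break. Between the heavy atoms, C8-O6 rises to a double bond and C9-N3 drops to a single bond.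

From the structures one would expect H6 to be the easier hydrogen to move. The forecaster reasoned that an acidic hydroxyl would meet a basic imine nitrogen there. O6-H6 should therefore change before H8-C8. The forecaster argued that H8 would be the costly hydrogen, since a carbon-hydrogen bond would have to break with no catalyst to polarise it. That cost should set the height of the barrier. The forecaster pictured a central transition state, with H6 almost across and H8 still midway. It concluded that the two motions would be coupled closely enough for the path to run in one stage.

All of that is still untested. Unless something else is named, an energy here is an electronic energy at B3LYP-D3(BJ)/def2-SVP in the gas phase, and a barrier is counted from the complex of the two partners. Where do H8 and H6 stand near the start of the stretch? At 2% of the stretch of the path in which the bonds change the electronic energy at B3LYP-D3(BJ)/def2-SVP in the gas phase is 15.7 kcal/mol above the complex of the two partners, with H8-C9 at 1.89 Å (bond order 0.06), H6-N3 at 1.60 Å (0.15), H8-C8 at 1.11 Å (0.89), O6-H6 at 0.99 Å (0.73).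

Where does the transition state lie? The transition state lies at 46% of the stretch of the path in which the bonds change. The blind forecast that the transition state would be central holds: the four forming and breaking bonds have made 54% of their change in bond order at the transition state, on average: by that measure (under 40% early, over 60% late) it is central; where it lies on the way, in per cent of the stretch, is another measure.

How high is that saddle point? The calculation offers a barrier in electronic energy above the complex of the two partners at ωB97M-V/def2-TZVP//B3LYP-D3(BJ)/def2-SVP in the gas phase that comes to 39.4 kcal/mol. The path's own profile has a barrier in electronic energy above the complex of the two partners at B3LYP-D3(BJ)/def2-SVP in the gas phase that comes to 34.5 kcal/mol. The blind forecast of 43.0 kcal/mol for the barrier in electronic energy above the complex of the two partners at B3LYP-D3(BJ)/def2-SVP in the gas phase came out 8.5 kcal/mol too high.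

Which of the two breaking bonds, H8-C8 or O6-H6, stands further on at the saddle point? O6-H6 is further along than H8-C8 at the transition state. And along the whole stretch? O6-H6 reaches half of its change at 37% of the stretch of the path in which the bonds change, and H8-C8 reaches half of its change at 50% of that stretch. On the sequence of these two bonds, the blind forecast that O6-H6 would change before H8-C8 along the path has the numbers leaning in its favour: they put O6-H6 ahead, though not by enough on every measure for a firm call.

Does anything break the path into parts? The forecast that the path would run in one stage holds: the path has a single stage.

What of H8-C9 and H6-N3 on the far side of the saddle point? At 76% of the stretch of the path in which the bonds change the electronic energy at B3LYP-D3(BJ)/def2-SVP in the gas phase is 21.8 kcal/mol above the complex of the two partners, with H8-C9 at 1.14 Å (bond order 0.78), H6-N3 at 1.03 Å (0.80), H8-C8 at 1.69 Å (0.13), O6-H6 at 1.61 Å (0.10). The point at 76% of that stretch is not the path's end: its energy stands 16.3 kcal/mol above the minimum at the product end of the path. The path carries a 5.5 kcal/mol reaction energy in electronic energy between the minima at the two ends of the path at B3LYP-D3(BJ)/def2-SVP in the gas phase.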